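How close can a forecast made from the structures alone come to the barrier and the transition state of this step?

Start with what the forecaster could see, and what it could not. It had the reaction as drawn, `CCC(=O)c1ccc([C:6]#[N+:2][S-:3])cc1.Cl[C:5]#[CH:1]>>CCC(=O)c1ccc(-[c:6]2[n:2][s:3][cH:1][c:5]2Cl)cc1`. It also had the bonds that change, the level and the medium, and it had no number from the calculation. As drawn, from left to right, this step is a 1,3-dipolar cycloaddition of a nitrile sulfide to an alkyne. Partner A is `CCC(=O)c1ccc([C:6]#[N+:2][S-:3])cc1`, which bears N2, S3 and C6, and partner B is `[CH:1]#[C:5]Cl`, which bears C1 and C5.

Now read the drawing. The aryl ring stands on C6, with a ketone group para to it, and N2 lies between C6 and S3. Chlorine stands on C5, and hydrogen on C1. Two bonds form, C6-C5 and S3-C1. The product holds a five-membered ring.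

The forecaster reasoned that the orbitals at the carbon and sulfur ends of partner A should mix well with the pi system of partner B. It expected the para ketone to pull some density from the dipole and to raise the barrier slightly. The forecaster argued that chlorine would polarise partner B and would make C5 the more electrophilic end, to match C6, but it mistook C6 for the dipole's nucleophilic end, which in a nitrile sulfide is the sulfur. The forecaster judged the height of the barrier from these points. It reasoned that sulfur would form long bonds, being large and diffuse. The forecaster concluded that C6-C5 should be the shorter forming bond at the transition state and that S3-C1 should be the longer. The forecaster inferred an early transition state from the barrier it had in mind and from the energy that ring formation should release.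

Now let us turn to the calculation. Unless something else is named, an energy here is an electronic energy at ωB97M-V/def2-TZVP on geometries from B3LYP-D3(BJ)/def2-SVP in the gas phase, and a barrier is counted from the complex of the two partners. The optimised saddle point carries a single imaginary frequency of 398i cm-1, and the path has a single stage.

The frontier orbitals of the two partners are the next thing to look at. Partner A has the HOMO of partner A at -6.0 eV at B3LYP-D3(BJ)/def2-SVP and the LUMO of partner A at -2.7 eV at B3LYP-D3(BJ)/def2-SVP. Partner B has the HOMO of partner B at -7.5 eV at B3LYP-D3(BJ)/def2-SVP and the LUMO of partner B at 0.9 eV at B3LYP-D3(BJ)/def2-SVP. The gap from the HOMO of partner A to the LUMO of partner B at B3LYP-D3(BJ)/def2-SVP, 6.9 eV, is larger than the gap from the HOMO of partner B to the LUMO of partner A at B3LYP-D3(BJ)/def2-SVP, 4.9 eV.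

What does it cost to reach the saddle point? Begin with the reshaping of the partners and their interaction. The 12.5 kcal/mol of electronic energy to distort partner A, the 11.0 kcal/mol of electronic energy to distort partner B and the electronic interaction energy of -14.9 kcal/mol between them add up to the barrier of 8.6 kcal/mol in electronic energy above the separated molecules at B3LYP-D3(BJ)/def2-SVP in the gas phase. That brings us to the height of the step, where the computed path shows a barrier in electronic energy above the complex of the two partners at ωB97M-V/def2-TZVP//B3LYP-D3(BJ)/def2-SVP in the gas phase that comes to 17.8 kcal/mol. The blind forecast of 9.0 kcal/mol for the barrier in electronic energy above the complex of the two partners at ωB97M-V/def2-TZVP//B3LYP-D3(BJ)/def2-SVP in the gas phase lies 8.8 kcal/mol under the calculated value. Beyond the saddle point the path runs on to the product, with a reaction energy of -85.6 kcal/mol in electronic energy between the minima at the two ends of the path at ωB97M-V/def2-TZVP//B3LYP-D3(BJ)/def2-SVP in the gas phase.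

What of the geometry? The optimised structure has C6-C5 at 2.38 Å at the transition state, and the path ends with C6-C5 at 1.45 Å at the product end of the path. The blind forecast of 2.20 Å for C6-C5 at the transition state is 0.18 Å shorter than the calculated value. At the sulfur end, the structure shows S3-C1 at 2.67 Å, and the path ends with S3-C1 at 1.72 Å at the product end of the path. The blind forecast of 2.60 Å for S3-C1 at the transition state is 0.07 Å shorter than the calculated value and counts as a hit.

One convention comes in here: the charges are IAO charges and the bond orders are of Wiberg's kind, in the IAO basis, at B3LYP-D3(BJ)/def2-SVP. How much charge has crossed between the partners at the saddle point? Partner A has given up 0.09 e of charge at the transition state, and partner B has taken up 0.09 e of charge at the transition state. Sulfur itself goes from -0.09 e on S3 at the reactant end of the path to 0.07 e on S3 at the transition state.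

And how far have the new bonds come? The saddle point holds a C6-C5 bond order of 0.21 and an S3-C1 bond order of 0.25. The two multiple bonds inside the partners show a C6-N2 bond order of 2.18 and a C5-C1 bond order of 2.56. C6-C5 has covered 17% of the way to its product bond order, and S3-C1 has covered 21% of the way to its product bond order. The two forming bonds have made 19% of their change in bond order on average. The blind forecast that the transition state would be early holds: the transition state is early.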